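Exam question: what barrier does the step `CCC1(CC)CC[C:4](=[O+:8][O-:3])CC1>>CCC1(CC)CC[C:4]2(CC1)[O:8][O:3]2` have, and how is that barrier corrected?

C4 bears two ring methylene groups and, by a drawn double bond, O8; O8 carries a formal positive charge and is bonded to the terminal oxygen O3, which carries a formal negative charge. The whole reactant is neutral, its two formal charges sitting on adjacent oxygens. Neither oxygen bears hydrogen, and C4 bears none. The carbon ring has six members. The ring carbon across from C4 bears two ethyl groups. As drawn, from left to right, this step is a closure of a carbonyl oxide to a dioxirane.

One bond forms: C4-O3 closes between the carbon and the terminal oxygen. C4-O8 drops to a single bond. New in the product is a three-membered ring of one carbon and two oxygens, which shares its carbon with the carbon ring. C4 now bears both oxygens beside its two ring methylene groups, and the formal charges are gone.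

In the steps of this class one molecule passes through the saddle point; either barrier is a height above the reactant at its lowest located minimum; energies, harmonic frequencies and geometries are from B3LYP-D3(BJ)/def2-SVP, gas phase. Vibrations keep half a quantum each even at absolute zero: the zero-point energy; its change on the way to the saddle point goes into the barrier. This step's barrier: 22.3 kcal/mol in electronic energy, 21.8 kcal/mol with zero-point energy; the correction is -0.5 kcal/mol. A median correction of -0.9 kcal/mol comes from 32 counted steps of the class; the range -1.4 kcal/mol to -0.7 kcal/mol covers four of five; the step told here lies over that range. The class's lesson for a further step: electronic barrier less 0.9 kcal/mol for the barrier with zero-point energy; a margin of 0.5 kcal/mol covered at least four in five counted steps. For this step the median correction gives 21.4 kcal/mol, the computed barrier 21.8 kcal/mol: a gap of 0.4 kcal/mol, inside the margin; the margin is the longer of that range's two sides from the median, so a step beyond the end nearer the median can still lie inside it.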